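On seeing `N[N:2]([NH:4][OH:9])[CH3:5]`, the forecaster thought of a cyclic fragmentation. The drawn structures show what must happen. The hydroxyl hydrogen H9 sits on O9, the methyl carbon C5 sits on N2, and N4 links N2 to O9. C5-H9 forms, C5-N2 breaks and O9-H9 breaks. Methane, `[CH4:5]`, departs, and `[NH2+]=[N:2][NH:4][O-:9]` remains, drawn with a positive nitrogen and a negative oxygen. The reacting atoms C5, N2, N4, O9 and H9 close a ring of five at the transition state.

How high would the barrier be? The forecaster reasoned that a saturated methyl carbon has no easy way of taking up a proton. It reasoned that the hydrogen should arrive just as the methyl carbon parts from its nitrogen, so the carbon would carry carbanion-like character with nothing to steady it. The forecaster argued that the hydrogen would also have to leave a strong bond to oxygen. The forecaster judged the electronic help from the rest of the chain to be weak, and it expected a costly step.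

Where would the saddle point lie? The forecaster assumed a reluctant accepting carbon and a costly product. It therefore expected a late transition state. The new bond from carbon to hydrogen should then be fairly short already, and the bond from oxygen to hydrogen should be well stretched.

Now to the optimised geometry, starting with the forming bond. The saddle point has C5-H9 at 1.62 Å at the transition state, against C5-H9 at 1.10 Å at the product end of the path. On this distance, the blind forecast of 1.35 Å for C5-H9 at the transition state was 0.27 Å too short.

What of the hydrogen's old partner? The reactant starts with O9-H9 at 0.97 Å at the reactant end of the path, and the calculation finds O9-H9 at 1.09 Å at the transition state. The forecast of 1.25 Å for O9-H9 was 0.16 Å too long.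

The third bond of the ring is the one that releases the methyl group. It begins as C5-N2 at 1.46 Å at the reactant end of the path and appears at the saddle point as C5-N2 at 2.33 Å at the transition state.

How far has each bond come? For what follows, the charges are IAO charges and the bond orders are of Wiberg's kind, in the IAO basis, at B3LYP-D3(BJ)/def2-SVP. Counted in this way, C5-H9 has covered 30% of the way to its product bond order at the transition state, and O9-H9 has covered 31% of the way to its product bond order. For the bond to the methyl group, C5-N2 has covered 59% of the way to its product bond order. In the calculation, C5-N2 is further along than C5-H9 at the transition state, and at the transition state, C5-N2 is further along than O9-H9. As to the two bonds of the hydrogen, along the path C5-H9 and O9-H9 change together, and the path runs in one stage.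

What does the methyl carbon carry on the way? The computed charges show C5 with a charge of -0.30 e at the reactant end of the path and C5 with a charge of -0.62 e at the transition state.

What does this say of the place of the saddle point? Over the whole set, on average the three forming and breaking bonds stand at 40% of their change in bond order. Regarding its position, the blind forecast that the transition state would be late does not hold: the saddle point is central.

The energies remain. Throughout, the level is ωB97M-V/def2-TZVP//B3LYP-D3(BJ)/def2-SVP in the gas phase and the energies are given in electronic energy, unless something else is named; a barrier is counted from the minimum at the reactant end of the path. The ends of the path are separated by a reaction energy in electronic energy between the minima at the two ends of the path at ωB97M-V/def2-TZVP//B3LYP-D3(BJ)/def2-SVP in the gas phase that comes to -12.6 kcal/mol. At this level the product end lies below the reactant end, so the forecaster's guess of a costly product does not hold. Two other functionals were applied to the same geometries. One of them yields a barrier in electronic energy above the minimum at the reactant end of the path at B3LYP-D3(BJ)/def2-SVP in the gas phase that comes to 45.9 kcal/mol. The other yields a barrier in electronic energy above the minimum at the reactant end of the path at M06-2X/def2-TZVP//B3LYP-D3(BJ)/def2-SVP in the gas phase that comes to 57.0 kcal/mol. The reference method arrives at a barrier in electronic energy above the minimum at the reactant end of the path at ωB97M-V/def2-TZVP//B3LYP-D3(BJ)/def2-SVP in the gas phase that comes to 55.4 kcal/mol. For this height, the blind forecast of 50.0 kcal/mol for the barrier in electronic energy above the minimum at the reactant end of the path at ωB97M-V/def2-TZVP//B3LYP-D3(BJ)/def2-SVP in the gas phase was 5.4 kcal/mol too low.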